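`Cl[B:7](Cl)[CH2:9]/[CH:3]=[CH:1]/c1ccccc1`

B7 carries two chlorines and is bound to the methylene carbon C9. C9 is joined to C3, C3 is double-bonded to C1, and C1 bears a phenyl ring. The step as drawn is `Cl[B:7](Cl)[CH2:9]/[CH:3]=[CH:1]/c1ccccc1>>Cl[B:7](Cl)[C@H:1](c1ccccc1)[CH:3]=[CH2:9]`. As drawn, from left to right, this step is a 1,3-borotropic shift of an allylboron compound. B7-C1 forms and B7-C9 breaks; C3-C1 drops to a single bond and C9-C3 rises to a double bond. On the right-hand side C1 carries boron, the phenyl ring and a vinyl group.

What would one expect from these structures? The forecaster reasoned that the empty p orbital on B7 would engage the double bond while B7-C9 was still intact. It reasoned that B7-C1 would therefore change before B7-C9. The forecaster pictured boron sliding across B7, C9, C3 and C1 in one continuous stage through a single transition state. The forecaster argued that lone pairs on the two chlorines would make that orbital less available. It also expected the phenyl ring to lose its conjugation with the double bond, which should make the step uphill and add to the barrier. The forecaster assumed that the shift would start from an easy intrinsic barrier and that these two penalties would come on top. An uphill step should have a late transition state.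

Now the path itself, from the reactant end to the product end. The level is B3LYP-D3(BJ)/def2-SVP in the gas phase and the energies are given in electronic energy, unless something else is named; a barrier is counted from the minimum at the reactant end of the path. Bond orders are Wiberg bond orders in the IAO basis and charges are IAO charges.

The atoms to watch are B7, C1 and C9. In the calculation, at 25% of the stretch of the path in which the bonds change the electronic energy at B3LYP-D3(BJ)/def2-SVP in the gas phase is 14.8 kcal/mol above the minimum at the reactant end of the path, with B7-C1 at 2.30 Å (bond order 0.20), B7-C9 at 1.59 Å (0.90).

Where does the transition state lie? The transition state lies at 57% of the stretch of the path in which the bonds change. The blind forecast that the transition state would be late does not hold: judged by how far the bond changes have come at the transition state, 57% on average (under 40% early, over 60% late), the transition state is central; the per cent of the stretch says where it lies on the way, which is another measure.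

In what sequence do B7-C1 and B7-C9 change? B7-C1 reaches half of its change at 48% of the stretch of the path in which the bonds change, and B7-C9 reaches half of its change at 58% of that stretch. The blind forecast that B7-C1 would change before B7-C9 along the path has the numbers leaning in its favour: they put B7-C1 ahead, though not by enough on every measure for a firm call.

How many stages does the path have? The forecast that the path would run in one stage holds: the path runs in one stage.

How high is the barrier? The calculation gives a barrier of 22.3 kcal/mol in electronic energy above the minimum at the reactant end of the path at ωB97M-V/def2-TZVP//B3LYP-D3(BJ)/def2-SVP in the gas phase. The path itself has a barrier of 26.0 kcal/mol in electronic energy above the minimum at the reactant end of the path at B3LYP-D3(BJ)/def2-SVP in the gas phase. The blind forecast of 22.0 kcal/mol for the barrier in electronic energy above the minimum at the reactant end of the path at B3LYP-D3(BJ)/def2-SVP in the gas phase was 4.0 kcal/mol too low.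

Back on the path, B7-C1 and B7-C9 come up once more. At 74% of the stretch of the path in which the bonds change the electronic energy at B3LYP-D3(BJ)/def2-SVP in the gas phase is 21.9 kcal/mol above the minimum at the reactant end of the path, with B7-C1 at 1.62 Å (bond order 0.83), B7-C9 at 2.23 Å (0.26). At 74% of that stretch the path is not yet at its end: the energy there lies 15.9 kcal/mol above the minimum at the product end of the path. For the whole step the calculation finds a reaction energy in electronic energy between the minima at the two ends of the path at B3LYP-D3(BJ)/def2-SVP in the gas phase that comes to 6.0 kcal/mol.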